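Which bonds have to be made in `O=[C:6]=[C:2](Cl)Cl.CC[C:1]#[C:7]C>>CC[C:1]1=[C:7](C)[C:6](=O)[C:2]1(Cl)Cl`? C2, the carbon with the two chlorines, has to bond to C1, the alkyne carbon with the ethyl group: C2-C1 forms. C6, the carbon with the oxygen, has to bond to C7, the alkyne carbon with the methyl group: C6-C7 forms. No atom leaves either molecule. C2-C6 drops to a single bond, and C7-C1, drawn triple on the left, stands as a double bond on the right. The product is a four-membered ring that carries the oxygen, the two chlorines, the ethyl group and the methyl group.

As drawn, from left to right, this step is a [2+2] cycloaddition of a ketene with an alkyne to a cyclobutenone.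

What has to be known next is the height of the saddle point, and a height needs a level. The saddle point and the minima on both sides were optimised at B3LYP-D3(BJ)/def2-SVP, and every other level here is a single point on those geometries. The level is B3LYP-D3(BJ)/def2-SVP in the gas phase, the energies are given in electronic energy and a barrier is counted from the separated molecules, unless something else is named.

How far does the barrier differ from one level to another, and in which direction for each?

Take M06-2X/6-311+G(d,p) to begin with. In electronic energy in the gas phase, the change from B3LYP-D3(BJ)/def2-SVP to M06-2X/6-311+G(d,p)//B3LYP-D3(BJ)/def2-SVP raises the barrier, counted from the separated molecules, by 3.8 kcal/mol.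

Next comes M06-2X/6-31G(d), whose name differs from the last one in the basis set alone. In electronic energy in the gas phase, the change from B3LYP-D3(BJ)/def2-SVP to M06-2X/6-31G(d)//B3LYP-D3(BJ)/def2-SVP raises the barrier, counted from the separated molecules, by 3.1 kcal/mol.

Then comes PBE0-D3(BJ)/def2-SVP, which shares its basis set with the level of the geometry. In electronic energy in the gas phase, the change from B3LYP-D3(BJ)/def2-SVP to PBE0-D3(BJ)/def2-SVP//B3LYP-D3(BJ)/def2-SVP lowers the barrier, counted from the separated molecules, by 3.2 kcal/mol.

One level remains. In electronic energy in the gas phase, the change from B3LYP-D3(BJ)/def2-SVP to ωB97X-D/def2-TZVP//B3LYP-D3(BJ)/def2-SVP raises the barrier, counted from the separated molecules, by 6.3 kcal/mol.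

A shift is a difference between two barriers. What are the barriers themselves? The level of the geometry stands at the head, and the others keep their order. Keeping the structures of the saddle point and of the minima on both sides as B3LYP-D3(BJ)/def2-SVP gave them, the barrier in electronic energy above the separated molecules in the gas phase is 5.3 kcal/mol at B3LYP-D3(BJ)/def2-SVP, 9.1 kcal/mol at M06-2X/6-311+G(d,p), 8.4 kcal/mol at M06-2X/6-31G(d), 2.1 kcal/mol at PBE0-D3(BJ)/def2-SVP and 11.6 kcal/mol at ωB97X-D/def2-TZVP.

One quantity stays open: what is the reaction energy at each of these levels?

The level of the geometry yields a reaction energy of -60.9 kcal/mol at B3LYP-D3(BJ)/def2-SVP in the gas phase, in electronic energy, between the separate, relaxed molecules of the two sides. The first single point brings a reaction energy of -58.3 kcal/mol at M06-2X/6-311+G(d,p)//B3LYP-D3(BJ)/def2-SVP in the gas phase, in electronic energy, between the separate, relaxed molecules of the two sides. The second brings a reaction energy of -61.6 kcal/mol at M06-2X/6-31G(d)//B3LYP-D3(BJ)/def2-SVP in the gas phase, in electronic energy, between the separate, relaxed molecules of the two sides. The third brings a reaction energy of -69.6 kcal/mol at PBE0-D3(BJ)/def2-SVP//B3LYP-D3(BJ)/def2-SVP in the gas phase, in electronic energy, between the separate, relaxed molecules of the two sides. The fourth closes the series with a reaction energy of -58.1 kcal/mol at ωB97X-D/def2-TZVP//B3LYP-D3(BJ)/def2-SVP in the gas phase, in electronic energy, between the separate, relaxed molecules of the two sides.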